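`Fc1c(F)c(F)c([N:5]=[N+:3]=[N-:6])c(F)c1F.CCS(=O)(=O)[C:8]#[N:2]`

One group differs and nothing else: the group on N5 is pentafluorophenyl in one reaction and 4-chlorophenyl in the other. I write both down. One is `Fc1c(F)c(F)c([N:5]=[N+:3]=[N-:6])c(F)c1F.CCS(=O)(=O)[C:8]#[N:2]>>CCS(=O)(=O)[c:8]1[n:5](-c2c(F)c(F)c(F)c(F)c2F)[n:3][n:6][n:2]1`. The other is `Clc1ccc([N:5]=[N+:3]=[N-:6])cc1.CCS(=O)(=O)[C:8]#[N:2]>>CCS(=O)(=O)[c:8]1[n:5](-c2ccc(Cl)cc2)[n:3][n:6][n:2]1`. The partner is identical in both, `CCS(=O)(=O)[C:8]#[N:2]`, with its ethylsulfonyl group on C8 and its triple bond from C8 to N2.

Now I read the drawing. Two bonds form: N5-C8 and N6-N2. N5 and N6 are the two ends of the nitrogen chain, with N3 in the middle. C8 and N2 are the two ends of the partner's triple bond. The product holds a five-membered ring of four nitrogens and one carbon. That settles where the change sits. The varied group is attached directly to N5, an atom that gains a bond. N6 is two bonds away from N5, at the other end of the chain, and it carries no substituent.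

I have three questions. What does the swap do to the barrier? What happens at N5-C8, the bond on the atom that carries the group? And what happens at N6-N2, at the other end of the chain? I take them in that order.

The barrier comes now, and I need the terms for it. Energies are given in electronic energy at ωB97M-V/def2-TZVP//B3LYP-D3(BJ)/def2-SVP in the gas phase and a barrier is counted from the separated molecules, unless something else is named. On to the pair itself: going from the pentafluorophenyl member to the 4-chlorophenyl member raises the barrier in electronic energy above the separated molecules at ωB97M-V/def2-TZVP//B3LYP-D3(BJ)/def2-SVP in the gas phase by 1.6 kcal/mol, from 15.8 kcal/mol to 17.4 kcal/mol.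

Next I look at each transition state. I hold each member's two forming bonds side by side. The calculation finds N5-C8 at 1.86 Å and N6-N2 at 2.27 Å at the transition state of the pentafluorophenyl member. Its counterpart shows N5-C8 at 1.88 Å and N6-N2 at 2.21 Å at the transition state of the 4-chlorophenyl member.

I want the comparison bond by bond, and for that I need a measure of progress. Bond orders are Wiberg bond orders in the IAO basis, at B3LYP-D3(BJ)/def2-SVP. I begin at the varied group, with N5-C8 and the progress of both new bonds. The two members are about the same in the N5-C8 distance, the share of its change in bond order that N5-C8 has made and the share of its change in bond order that N6-N2 has made, all at the transition state. That leaves the length of N6-N2. N6-N2 at the transition state of the 4-chlorophenyl member, 2.21 Å, is shorter than that bond at the transition state of the pentafluorophenyl member, 2.27 Å.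

Where on the path do these structures stand? The transition state is early in both members.

Where does the step end? The ring is closed in both products, and I compare the two energies of that closure. The reaction energy in electronic energy between the separate, relaxed molecules of the two sides at ωB97M-V/def2-TZVP//B3LYP-D3(BJ)/def2-SVP in the gas phase for the 4-chlorophenyl member, -37.3 kcal/mol, is lower than that for the pentafluorophenyl member, -36.2 kcal/mol.

Last, one more pair of barriers. The barrier in electronic energy above the separated molecules at B3LYP-D3(BJ)/def2-SVP in the gas phase for the pentafluorophenyl member, 8.6 kcal/mol, and that for the 4-chlorophenyl member, 9.2 kcal/mol, are about the same.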